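`C[S@@:6](=[O:7])[CH2:8][CH2:1]c1ccco1`

A: Both reactions share one reacting core: a methyl sulfinyl group at the end of a chain, with S6 bonded to C8, C8 bonded to C1, and H1 on C1. Here is the 2-furyl member as drawn: `C[S@@:6](=[O:7])[CH2:8][CH2:1]c1ccco1>>C[S:6][OH:7].c1coc([CH:1]=[CH2:8])c1`

B: And what happens to that core in this step?

A: H1 moves from C1 to O7. H1-O7 forms, H1-C1 breaks, C8-S6 breaks, S6-O7 drops to a single bond, and C1-C8 rises to a double bond. The sulfur leaves with its methyl group and with O7, which now carries the former H1.

B: What differs between the two reactions?

A: One group. The 2-furyl ring on C1 gives way to a formyl group, as in `C[S@@:6](=[O:7])[CH2:8][CH2:1]C=O>>C[S:6][OH:7].O=C[CH:1]=[CH2:8]`. The new group sits directly on C1, the atom where H1-C1 breaks.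

B: Then the questions are plain. How high is the barrier in each member? How far has each bond come at the transition state? What charge sits on C1, and what charge on S6, at the other end of the chain?

A: Energies are given in electronic energy at ωB97M-V/def2-TZVP//B3LYP-D3(BJ)/def2-SVP in the gas phase, unless something else is named, and a barrier is counted from the reactant at its lowest located minimum. In the calculation, going from the formyl member to the 2-furyl member raises the barrier in electronic energy above the reactant at its lowest located minimum at ωB97M-V/def2-TZVP//B3LYP-D3(BJ)/def2-SVP in the gas phase by 9.8 kcal/mol, from 22.2 kcal/mol to 32.0 kcal/mol.

B: And at the level of the geometries themselves?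

A: There, the barrier in electronic energy above the reactant at its lowest located minimum at B3LYP-D3(BJ)/def2-SVP in the gas phase for the 2-furyl member, 19.3 kcal/mol, is higher than that for the formyl member, 13.7 kcal/mol.

B: Now the two transition states, one bond at a time. The group stands on C1. How far has H1-C1 come, and how far H1-O7?

A: By bond order is meant the Wiberg bond order in the IAO basis, by charge the IAO charge, at B3LYP-D3(BJ)/def2-SVP. The transition state is central in both members. H1-C1 and H1-O7 are about equally far along at the transition state of the formyl member, and at the transition state of the 2-furyl member, H1-C1 and H1-O7 are about equally far along.

B: And C8-S6, the bond to the sulfur?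

A: H1-C1 is further along than C8-S6 at the transition state of the formyl member. Turning to the new bond to hydrogen, at the transition state of the formyl member, H1-O7 is further along than C8-S6.

B: How evenly do the bonds change in each member?

A: The synchronicity at the transition state of the 2-furyl member, 0.93, is larger than that at the transition state of the formyl member, 0.74. Beside that, the two members are about the same in the mean share of their change in bond order that the three forming and breaking bonds have made, the charge on H1, the charge on C8 and the charge on O7, all at the transition state.

B: Where does each step end?

A: The reaction energy in electronic energy between the separate, relaxed molecules of the two sides at ωB97M-V/def2-TZVP//B3LYP-D3(BJ)/def2-SVP in the gas phase for the 2-furyl member, 16.1 kcal/mol, is lower than that for the formyl member, 17.4 kcal/mol.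

B: What about the charges on C1 and S6?

A: At the carbon, the charge on C1 at the transition state of the formyl member, -0.38 e, is more negative than that at the transition state of the 2-furyl member, -0.31 e. At the sulfur, the charge on S6 at the transition state of the 2-furyl member, 0.69 e, is more negative than that at the transition state of the formyl member, 0.81 e.

B: Does the charge on S6 at the transition state go along with the barrier here?

A: In this pair the lower barrier in electronic energy above the reactant at its lowest located minimum at ωB97M-V/def2-TZVP//B3LYP-D3(BJ)/def2-SVP in the gas phase goes with the more positive charge on S6 at the transition state.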